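The diene `C1CC1[C:3]([CH:2]=[CH2:4])=[CH2:6]` carries a cyclopropyl group on C3, an internal carbon bonded to the methylene end C6. The other methylene end, C4, is bonded to C2, which bears only hydrogen. The alkyne `O=[N+]([O-])[C:7]#[C:9]C(F)(F)F` has a nitro group on C7 and a trifluoromethyl group on C9, so the two ends of the triple bond are distinct. The two ends of the diene are distinct as well, and the two new carbon-carbon bonds can therefore be drawn in two ways.

On the meta path, `C1CC1[C:3]([CH:2]=[CH2:4])=[CH2:6].O=[N+]([O-])[C:7]#[C:9]C(F)(F)F>>O=[N+]([O-])[C:7]1=[C:9](C(F)(F)F)[CH2:4][CH:2]=[C:3](C2CC2)[CH2:6]1`, C4-C9 and C6-C7 form, and the new ring runs C7, C9, C4, C2, C3, C6. On the para path, `C1CC1[C:3]([CH:2]=[CH2:4])=[CH2:6].O=[N+]([O-])[C:7]#[C:9]C(F)(F)F>>O=[N+]([O-])[C:7]1=[C:9](C(F)(F)F)[CH2:6][C:3](C2CC2)=[CH:2][CH2:4]1`, C4-C7 and C6-C9 form, and the ring runs C7, C9, C6, C3, C2, C4. In both products C2-C3 rises to a double bond, C4-C2 and C3-C6 drop to single bonds, and C7-C9 drops to a double bond. On each path the reacting atoms form a ring of six atoms at the transition state.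

The forecaster reasoned that the diene would supply the occupied frontier orbital and that the alkyne would supply the empty one. It reasoned that the cyclopropyl group on C3 would make C6 the more nucleophilic end of the diene. The forecaster judged that C4 would be less enriched. The forecaster argued that the nitro group on C7 would withdraw density most strongly from the far carbon, and that the trifluoromethyl group would add its own pull at C9. C9 should then be the more electrophilic alkyne carbon. Joining C6 to C9 and C4 to C7 should place a partial positive charge at C3 beside the cyclopropyl group, and it should place a partial negative charge on C7 beside the nitro group. The meta pairing should put that negative charge on C9, and the forecaster thought that the trifluoromethyl group would hold it less well there. The forecaster expected that the para path would have the lower barrier.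

Unless something else is named, an energy here is an electronic energy at ωB97M-V/def2-TZVP on geometries from B3LYP-D3(BJ)/def2-SVP in the gas phase and a barrier is counted from the separated molecules. The blind forecast that the para path would have the lower barrier does not hold: the barrier in electronic energy above the separated molecules at ωB97M-V/def2-TZVP//B3LYP-D3(BJ)/def2-SVP in the gas phase on the para path, 6.8 kcal/mol, and that on the meta path, 7.0 kcal/mol, are about the same.

Each transition state can now be examined through its two forming bonds. On the meta path, C4-C9 at the meta transition state, 2.47 Å, is longer than C6-C7, 2.37 Å. On the para path, C6-C9 at the para transition state, 2.25 Å, is shorter than C4-C7, 2.61 Å. How far the new bonds have come is a question for the bond orders, and the bond orders are of Wiberg's kind, in the IAO basis, at B3LYP-D3(BJ)/def2-SVP. Path by path, the mean share of their change in bond order that the two forming bonds have made at the para transition state, 20%, and that at the meta transition state, 19%, are about the same. The transition state is early in both paths.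

With both saddle points described, the energies come back into view. For the two barriers, the barrier in electronic energy above the separated molecules at ωB97M-V/def2-TZVP//B3LYP-D3(BJ)/def2-SVP in the gas phase of the meta path and that of the para path lie 0.2 kcal/mol apart, which counts as about the same. On the choice between the paths, the para path and the meta path lie too close to name a winner.

The remaining contrast lies in how evenly the two new bonds develop on each path. For that balance, the synchronicity at the meta transition state, 0.97, is larger than that at the para transition state, 0.62. On the meta side, at the meta transition state, C6-C7 and C4-C9 are about equally far along.

The products can be set side by side too: each holds a six-membered ring with the same substituents, placed differently. Between them, the reaction energy in electronic energy between the separate, relaxed molecules of the two sides at ωB97M-V/def2-TZVP//B3LYP-D3(BJ)/def2-SVP in the gas phase on the para path, -87.7 kcal/mol, and that on the meta path, -87.3 kcal/mol, are about the same. In a last look at the barriers, the barrier in electronic energy above the separated molecules at B3LYP-D3(BJ)/def2-SVP in the gas phase on the para path, 0.5 kcal/mol, and that on the meta path, 0.4 kcal/mol, are about the same.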